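The forecaster could see the structures, the bonds that change and the setting of the calculation; it could see none of the calculated numbers. The reaction as drawn is `COC[C@H](C)Nc1nccc(N(C(=O)Nc2ccccc2F)[c:1]2ccc(F)[cH:9][cH:8]2)n1.F[C:6](F)F>>COC[C@H](C)Nc1nccc(N(C(=O)Nc2ccccc2F)[C:1]2C=CC(F)=[CH:9][C@H:8]2[C:6](F)(F)F)n1`. The change drawn is an addition of a small carbon radical to a carbon of a six-membered aromatic ring. In the substrate, C1 is the ring carbon bonded to the nitrogen that also carries the carbonyl group and the pyrimidine ring. C8 is the ring carbon next to C1, and C9 is bonded to C8 and to the carbon that bears the ring fluorine. The radical carbon C6 carries three fluorines. In the product the new bond C8-C6 has formed, C1-C8 and C8-C9 are each drawn as a single bond, and C1 is drawn as the radical carbon.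

From these structures the forecaster judged the trifluoromethyl radical to be reactive and strongly electrophilic. The one cost should be partial loss of the ring's aromatic character, and the strong new carbon-carbon bond should repay it. The nitrogen on C1 should donate only modestly, but it should still stabilize the developing radical at C1. The ring fluorine should have little effect on this attack. In the gas phase, contact between the radical and the large polarizable substrate should lower the transition state relative to the separated species. The forecaster expected an electronic barrier above zero. The forecaster pictured an early transition state, and it inferred a long forming bond with C8 only beginning to pyramidalize.

Behind the coordinates and energies stands OrbMol v2 (a neural network potential). Throughout, barriers start from the separated molecules, as gas-phase electronic energy. The calculation yields a barrier of 2.1 kcal/mol. The blind guess of 3.0 kcal/mol for the barrier proved 0.9 kcal/mol too high. The energy balance of the step is a reaction energy that comes to -25.8 kcal/mol between the isolated, relaxed molecules of the two sides. The barrier comes from a single initial conformer.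

The geometry begins with the ring bonds at the attacked carbon. The reactant shows C1-C8 measuring 1.39 Å at the reactant end of the path and C8-C9 measuring 1.38 Å at the reactant end. The transition state has C1-C8 of length 1.41 Å in the transition state and C8-C9 measuring 1.41 Å at the saddle. The optimised product structure has C1-C8 at 1.51 Å at the path's product end, C8-C9 measuring 1.50 Å at the end of the path and C8-C6 measuring 1.53 Å at the product end of the path. The remaining question is the distance between the two reacting carbons at the saddle point, where the computation yields C8-C6 measuring 2.22 Å at the transition state. The forecast of 2.30 Å for C8-C6 came out 0.08 Å too long. The potential stands in for ωB97M-V/def2-TZVPD. A correction fitted to DFT on steps of this kind raised the energy of the separated reactants by four tenths of a kcal/mol.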